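The step is drawn as `[CH:5]#[N+:6][O-:7].C[C:9](c1ccc(OC(F)(F)F)cc1)=[S:8]>>C[C@@:9]1(c2ccc(OC(F)(F)F)cc2)[O:7][N:6]=[CH:5][S:8]1`. C9 carries a methyl group and a benzene ring with a trifluoromethoxy group para to it, and it is double-bonded to S8. C5 carries one hydrogen and is triple-bonded to N6, which bears O7.

The step drawn here, read from left to right, is a 1,3-dipolar cycloaddition of a nitrile oxide to a thiocarbonyl group.

Partner A is `[CH:5]#[N+:6][O-:7]`, which bears C5, N6 and O7, and partner B is `C[C:9](=[S:8])c1ccc(OC(F)(F)F)cc1`, which bears S8 and C9. Two bonds form, C5-S8 and O7-C9, and the product holds a ring of five atoms. S8-C9 drops to a single bond, and C5-N6 drops to a double bond.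

How far apart do the atoms of each new bond stand at the saddle point? The saddle point has lengths of 2.38 Å for C5-S8 and 2.47 Å for O7-C9 at the transition state. The finished ring has C5-S8 measuring 1.76 Å at the product end of the path and O7-C9 measuring 1.43 Å.

Charges are IAO charges and bond orders are Wiberg bond orders in the IAO basis, at B3LYP-D3(BJ)/def2-SVP. How far has each new bond come on that scale? C5-S8 has covered 30% of the way to its product bond order at the transition state, and O7-C9 has covered 18% of the way to its product bond order. Along the path O7-C9 lags behind C5-S8. This is an early transition state, and the path runs in one stage.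

What of the bonds already present? The saddle point shows an S8-C9 bond order of 1.53 at the transition state, with a C5-N6 bond order of 2.17 and an N6-O7 bond order of 1.43.

And the motion that carries the atoms over the top? The saddle point has a single imaginary frequency of 325i cm-1, and of the stretching of the two forming bonds in the imaginary mode, C5-S8 makes up 72%.

How high is the climb to this point? What follows is electronic energy at ωB97M-V/def2-TZVP on geometries from B3LYP-D3(BJ)/def2-SVP in the gas phase wherever nothing else is named, with each barrier counted from the complex of the two partners. The path needs a barrier of 11.7 kcal/mol in electronic energy above the complex of the two partners at ωB97M-V/def2-TZVP//B3LYP-D3(BJ)/def2-SVP in the gas phase.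

What does it take to bend each partner into shape? The electronic distortion energy of partner A at B3LYP-D3(BJ)/def2-SVP in the gas phase, 13.2 kcal/mol, is larger than that of partner B, 1.8 kcal/mol. The pair then meets with an electronic interaction energy of -12.8 kcal/mol between the two distorted partners at the transition state at B3LYP-D3(BJ)/def2-SVP in the gas phase.

Which pair of frontier orbitals stands closer? The gap from the HOMO of partner B to the LUMO of partner A at B3LYP-D3(BJ)/def2-SVP, 6.3 eV, is larger than the gap from the HOMO of partner A to the LUMO of partner B at B3LYP-D3(BJ)/def2-SVP, 4.9 eV.

Where does the step end? The path closes with a reaction energy of -39.8 kcal/mol in electronic energy between the minima at the two ends of the path at ωB97M-V/def2-TZVP//B3LYP-D3(BJ)/def2-SVP in the gas phase.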